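`C[Si:2](C)(C)[C@H:9]1[CH:3]=[CH:7][CH:4]=[C:5]1c1ccco1`

I start with the drawing. The ring holds five carbons, and I walk around it: C9, C3, C7, C4, C5, back to C9. Si2 sits on C9 and carries three methyl groups. C9 also bears a hydrogen. C5 carries the group that varies. In `C[Si:2](C)(C)[C@H:9]1[CH:3]=[CH:7][CH:4]=[C:5]1c1ccco1` that group is a 2-furyl ring. In `C[Si](C)(C)[C@@H]1C=CC=C1c1ncco1` it is an oxazol-2-yl ring.

Now the reacting atoms. Si2-C9 breaks and Si2-C3 forms. Silicon walks from one ring carbon to its neighbour. C9-C5 rises to a double bond, and C7-C4 rises to a double bond. C3-C7 drops to a single bond, and C4-C5 drops to a single bond. I fix the place of the change. The varied group stands on C5, next to C9, the carbon that loses silicon.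

What should the swap do? The forecaster pictured the ring carbons carrying some negative charge at the transition state. It reasoned that the oxazol-2-yl ring would accept a little pi density from them. It reasoned that this should help the oxazol-2-yl member slightly over the 2-furyl member. The forecaster argued that the coupling through C5 should be weak. The forecaster concluded that the two barriers would be about the same, with a small gap and the oxazol-2-yl member marginally below the 2-furyl member.

Barriers are counted from the reactant at its lowest located minimum; unless something else is named they are given in electronic energy, in the gas phase, at ωB97M-V/def2-TZVP//B3LYP-D3(BJ)/def2-SVP. The blind forecast that the two barriers would come out about the same does not hold: the barrier in electronic energy above the reactant at its lowest located minimum at ωB97M-V/def2-TZVP//B3LYP-D3(BJ)/def2-SVP in the gas phase for the 2-furyl member, 13.8 kcal/mol, is higher than that for the oxazol-2-yl member, 12.4 kcal/mol. As to the size of the gap, the blind forecast of 0.6 kcal/mol for the gap between the two barriers in electronic energy above the reactant at its lowest located minimum at ωB97M-V/def2-TZVP//B3LYP-D3(BJ)/def2-SVP in the gas phase came out 0.8 kcal/mol too small. With the group on C5 swapped, the barrier in electronic energy above the reactant at its lowest located minimum at ωB97M-V/def2-TZVP//B3LYP-D3(BJ)/def2-SVP in the gas phase of the oxazol-2-yl member lies 1.4 kcal/mol below that of the 2-furyl member.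

Now I take each transition state in turn. The group stands beside C9, and the bond I ask about is Si2-C9, then Si2-C3. The charges are IAO charges and the bond orders are of Wiberg's kind, in the IAO basis, at B3LYP-D3(BJ)/def2-SVP. At the transition state of the 2-furyl member, Si2-C9 and Si2-C3 are about equally far along. At the transition state of the oxazol-2-yl member, Si2-C9 and Si2-C3 are about equally far along. I look at the whole path too: the transition state is central in both members. The two members are about the same in the share of its change in bond order that Si2-C3 has made, the share of its change in bond order that Si2-C9 has made, the charge on Si2 and the charge on C3, all at the transition state.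

C9 is the atom beside the varied group, and I check it on its own. In the calculation it carries -0.24 e on C9 at the transition state of the 2-furyl member. The other member has -0.22 e on C9 at the transition state of the oxazol-2-yl member.

I turn to the end of the step. The reaction energy in electronic energy between the separate, relaxed molecules of the two sides at ωB97M-V/def2-TZVP//B3LYP-D3(BJ)/def2-SVP in the gas phase for the 2-furyl member, 1.1 kcal/mol, and that for the oxazol-2-yl member, 1.2 kcal/mol, are about the same.

I close with the barriers at the level used for the geometries. The barrier in electronic energy above the reactant at its lowest located minimum at B3LYP-D3(BJ)/def2-SVP in the gas phase for the 2-furyl member, 15.4 kcal/mol, and that for the oxazol-2-yl member, 15.1 kcal/mol, are about the same.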